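Start with the ring nitrogen in `CN1[CH2:4][CH:2]=[C:3](c2ccc([N+](=O)[O-])cc2)[CH2:1]1>>Cn1[cH:4][cH:2][c:3](-c2ccc([N+](=O)[O-])cc2)[cH:1]1.[H][H]`: it carries a methyl group, and its two ring neighbours are the reacting carbons, C1 and C4. The step drawn here, read from left to right, is a loss of dihydrogen from a five-membered ring (a 1,4-elimination across the ring). What stands on the left? A dihydropyrrole, with its one ring double bond between C2 and C3. C1 and C4 are methylene carbons, and one hydrogen of each is named here after its carbon: H1 on C1, H4 on C4. What else is next to them? C1 is bonded to C3, which carries a para-nitrophenyl group and no hydrogen, and C4 is bonded to C2, which carries one hydrogen. The two reacting carbons are not bonded to each other. Now the right-hand side: it holds two separate molecules. One is dihydrogen, and the other is a pyrrole with the methyl group on nitrogen and the para-nitrophenyl group on C3. Which bonds are gone? H4-C4 breaks and C1-H1 breaks, one carbon-hydrogen bond at each methylene carbon. And which bond is new? H4-H1 forms, and that one bond is the dihydrogen molecule. What does the product ring look like, drawn with alternating bonds? C4-C2 rises to a double bond, C3-C1 rises to a double bond, and C2-C3 drops to a single bond. C1 and C4 each carry one hydrogen in the pyrrole. A reaction energy is the difference between the separate, relaxed molecules of the two sides; only the level of the energy changes: the geometries are those of B3LYP-D3(BJ)/def2-SVP; all energies are electronic energies in the gas phase. From B3LYP/def2-SVP to B3LYP-D3(BJ)/def2-SVP this step's reaction energy goes from 1.5 kcal/mol to 3.4 kcal/mol: a shift of +1.9 kcal/mol. Among the 210 steps counted for this class, the median shift is +1.7 kcal/mol, with eight of ten between +1.4 kcal/mol and +2.1 kcal/mol; this step is among those counted and lies inside that span. With a further step of this class in hand, the estimate of the reaction energy at B3LYP-D3(BJ)/def2-SVP is the value at B3LYP/def2-SVP plus 1.7 kcal/mol, allowing 0.4 kcal/mol, as far as that span reaches from the median; what the margin covers is the shift's spread among the counted steps, not the error of either level. Applied to this step, the rule turns 1.5 kcal/mol into 3.2 kcal/mol (plus 1.7 kcal/mol), against 3.4 kcal/mol at B3LYP-D3(BJ)/def2-SVP, a gap of 0.2 kcal/mol, inside the margin.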